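Let us put the step on the board and look at it for a while: `c1n(C)c2n[c:5]([Cl:1])nc(c2n1)N(C)C1CCCCC1.c1[c:3]([O-:7])ccc(F)c1>>CN(c1n[c:5]([O:7][c:3]2ccc(cc2)F)nc2n(cnc12)C)C1CCCCC1.[Cl-:1]`. Looking at the structures cold, the forecaster reasoned that C5 would be a good electrophilic site. It reasoned that negative charge in the ring could rest on the two ring nitrogens beside C5. The forecaster thought that the tertiary amino group and the methylated imidazole ring would work against this by donating density into the ring. It concluded that the substrate would be only moderately activated.

Then we come to the attacking partner. The forecaster judged the delocalized phenoxide to be only moderately reactive even in the gas phase. It also judged that the para fluorine would have little net effect. The forecaster assumed that chloride would leave readily and that the ring would hold charge only moderately. It pictured a transition state with the oxygen well engaged and the chlorine partly departed. It expected C5-O7 to be clearly longer than in the product but substantially formed. It expected C5-Cl1 to be moderately stretched beyond its normal length.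

For the energy, the forecaster reasoned that the two partners would have to give up a stabilized ion-dipole arrangement to reach an ordered transition state. It thought that entropy would add only a little to that cost. It judged that the barrier would be far from negligible.

Now we turn to the calculation, and we read the drawing once more. In the substrate C5 bears Cl1, and in the 4-fluorophenoxide O7 carries the negative charge. In the product C5 is bonded to O7, and chloride stands apart. So C5-O7 forms and C5-Cl1 breaks. What happens here is an attack by an anionic nucleophile at a halogen-bearing aromatic carbon.

Before we write any energy on the board, one note: the zero is the partners' complex, with gas-phase free energy (low modes treated after Grimme, 298 K, 1 atm). The source of both energies and geometries is OrbMol v2, a neural network potential.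

How high is this step? The computation shows a barrier that comes to 18.7 kcal/mol. The blind guess of 17.0 kcal/mol for the barrier ended up 1.7 kcal/mol too low. The step as a whole carries a reaction energy of -21.8 kcal/mol between the two end minima, where the products lie together as one complex. A single arrangement and conformer of the partners was followed, and a lower one is not ruled out.

Now we look at the transition state itself. GFN2-xTB gave both the charges and the Wiberg bond orders. On the board we write C5-O7 with a bond order of 0.55 at the saddle, C5-Cl1 with a bond order of 0.86 and C3-O7 with a bond order of 1.19. As for the two partners, the substrate has taken up electron density at the saddle point, and the 4-fluorophenoxide has given up electron density at the saddle point.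

Next come the lengths, with the oxygen side taken up here. The computed structure has a C5-O7 length of 1.72 Å at the saddle, set beside C5-O7 of length 1.37 Å at the product end of the path. The blind guess of 1.85 Å for C5-O7 at the saddle point lay 0.13 Å too long.

On the chlorine side we write down C5-Cl1 measuring 1.76 Å at the path's reactant end and C5-Cl1 measuring 1.81 Å at the transition state. The forecast of 2.10 Å for C5-Cl1 came out 0.29 Å too long. The potential mimics ωB97M-V/def2-TZVPD. The energy of the saddle point was lowered by three tenths of a kcal/mol, to match DFT on like steps.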